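Question: how high is the barrier of the step `N[C:5](=O)[OH:1].NC(=O)/[N:2]=[N:9]/O>>NC(=O)[N:2]([N:9](O)[C:5](N)=O)[OH:1]`, how long are the changing bonds at the transition state, and where does that transition state stand along the path?

The forecaster could see the structures, the bonds that change, the level and the medium, and it could see no number of the calculation. Partner A is `N[C:5](=O)[OH:1]`, which bears O1 and C5, and partner B is `NC(=O)/[N:2]=[N:9]/O`, which bears N2 and N9. In the drawn structures, C5 carries an amino group, a carbonyl oxygen and O1, N2 carries a carbamoyl group, and N9 carries a hydroxyl group. N9-C5 forms, N2-O1 forms and C5-O1 breaks, while N9-N2 drops to a single bond. The reacting atoms form a ring of four atoms at the transition state.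

The forecaster pictured N9 attacking C5 in one motion with O1 leaving C5 for N2. It reasoned that such a four-membered cyclic transition state would be electronically poorly matched, and that O1 would have to bridge carbon and nitrogen at once. It thought the amino group on C5 would deactivate that carbon, and that partner B would be only moderately nucleophilic. The forecaster concluded that these points would decide the height of the barrier. It reasoned that C5-O1 and N9-C5 would change fairly synchronously, and it guessed a stretched length for each. The forecaster concluded that the transition state would be central because bond making and bond breaking would both be partly advanced.

For the bond that forms to carbon, the optimised structures give N9-C5 at 1.42 Å at the product end of the path and N9-C5 at 1.85 Å at the transition state. The forecast of 1.75 Å for N9-C5 was 0.10 Å too short, which counts as a hit. For the bond that breaks at carbon, the path starts from C5-O1 at 1.34 Å at the reactant end of the path and reaches C5-O1 at 1.84 Å at the transition state. The forecast of 1.85 Å for C5-O1 was 0.01 Å too long, which counts as a hit. The bond that O1 makes to N2 has N2-O1 at 1.79 Å, and the product end of the path has N2-O1 at 1.43 Å at the product end of the path.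

For the look of the transition state, bond orders are Wiberg bond orders in the IAO basis and charges are IAO charges, at B3LYP-D3(BJ)/def2-SVP. The saddle point carries a bond order of 0.47 for N9-C5 at the transition state, a bond order of 0.53 for N2-O1 and a bond order of 0.43 for C5-O1. The bond between the two nitrogens keeps a bond order of 1.38 for N9-N2. Bond by bond, N9-C5 stands at 46% of its change in bond order, while N2-O1 stands at 56% of its change in bond order. Next, C5-O1 stands at 60% of its change in bond order, and at the transition state, C5-O1 and N2-O1 are about equally far along. Over the whole ring, the three forming and breaking bonds have made 54% of their change in bond order on average at the transition state. The blind forecast that the transition state would be central holds: the transition state is central. In the calculation, along the path the bonds change in one stage.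

What of the charge and the orbitals of the two molecules? On the nitrogen that receives O1, the path runs from -0.26 e on N2 at the reactant end of the path to -0.03 e on N2 at the transition state. Its neighbour has 0.09 e on N9 at the reactant end of the path and then -0.05 e on N9 at the transition state. Between the molecules, partner A has given up 0.03 e of charge at the transition state, and partner B has taken up 0.03 e of charge at the transition state. For the frontier orbitals, the gap from the HOMO of partner A to the LUMO of partner B at B3LYP-D3(BJ)/def2-SVP, 5.6 eV, is smaller than the gap from the HOMO of partner B to the LUMO of partner A at B3LYP-D3(BJ)/def2-SVP, 7.4 eV.

Energies come last, and energies are given in electronic energy at ωB97M-V/def2-TZVP//B3LYP-D3(BJ)/def2-SVP in the gas phase, unless something else is named, and a barrier is counted from the complex of the two partners. On distortion, the electronic distortion energy of partner A at B3LYP-D3(BJ)/def2-SVP in the gas phase, 60.4 kcal/mol, is larger than that of partner B, 19.5 kcal/mol. The saddle point also carries an electronic interaction energy of -2.1 kcal/mol between the two distorted partners at the transition state at B3LYP-D3(BJ)/def2-SVP in the gas phase. For the step from one minimum to the other, the calculation arrives at a reaction energy in electronic energy between the minima at the two ends of the path at ωB97M-V/def2-TZVP//B3LYP-D3(BJ)/def2-SVP in the gas phase that comes to 42.0 kcal/mol. The remaining question is the height of the barrier. Keeping the structures of the saddle point and of the minima on both sides as B3LYP-D3(BJ)/def2-SVP gave them, the barrier in electronic energy above the complex of the two partners in the gas phase is 91.5 kcal/mol at B3LYP-D3(BJ)/def2-SVP, 98.4 kcal/mol at M06-2X/def2-TZVP and 94.7 kcal/mol at ωB97M-V/def2-TZVP. The blind forecast of 42.0 kcal/mol for the barrier in electronic energy above the complex of the two partners at ωB97M-V/def2-TZVP//B3LYP-D3(BJ)/def2-SVP in the gas phase was 52.7 kcal/mol too low.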